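`CC(C)(C)[N+:1](=[CH2:8])[O-:4].CS[C:6]#[C:7]C`

Start with the ring: five atoms take part, C8, N1 and O4 on one molecule, C6 and C7 on the other. Drawn out, with labels on those atoms: `CC(C)(C)[N+:1](=[CH2:8])[O-:4].CS[C:6]#[C:7]C>>CS[C:6]1=[C:7](C)[O:4][N:1](C(C)(C)C)[CH2:8]1`.

As drawn, from left to right, this step is a 1,3-dipolar cycloaddition of a nitrone to an alkyne.

Reading the left side. In the nitrone, N1 carries the tert-butyl group and the formal plus charge; it is double-bonded to C8, a methylene end, and single-bonded to O4, which carries the formal minus charge. In the alkyne, C6 and C7 are joined by a triple bond; C6 carries the methylthio group and C7 a methyl group.

Reading the right side. The ring runs N1, O4, C7, C6, C8 and back to N1, and neither formal charge is left in the drawing. Two bonds form, C8-C6 and O4-C7. C8-N1 drops to a single bond. C6-C7 is triple on the left and double on the right. So the methylene carbon C8 ends up bonded to the carbon with the methylthio group, and O4 to the carbon with the methyl group. The tert-butyl group stays on N1, and the two hydrogens stay on C8.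

Conventions for these notes: unless something else is named, barriers are counted from the complex of the two partners and given in electronic energy, in the gas phase, at B3LYP-D3(BJ)/def2-SVP. Also, the bond orders are of Wiberg's kind, in the IAO basis and the charges are IAO charges.

Now along the path. Look at C8 with C6 and O4 with C7: 24% of the way along the stretch of the path in which the bonds change, the electronic energy at B3LYP-D3(BJ)/def2-SVP in the gas phase lies 12.5 kcal/mol above the complex of the two partners; C8-C6 measures 2.45 Å (bond order 0.14), O4-C7 measures 2.30 Å (0.15).

How high does the path go on the way to the new ring? The calculation gives a barrier of 15.3 kcal/mol above the complex of the two partners, in electronic energy at B3LYP-D3(BJ)/def2-SVP in the gas phase. Right beside it stands a barrier of 17.2 kcal/mol above the complex of the two partners, in electronic energy at ωB97M-V/def2-TZVP//B3LYP-D3(BJ)/def2-SVP in the gas phase.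

Where does the transition state lie? The transition state lies at 42% of the stretch of the path in which the bonds change.

How far along, in bond order, are the two forming bonds at that saddle point? The two forming bonds have made 31% of their change in bond order at the transition state, on average: by that measure (under 40% early, over 60% late) it is early; where it lies on the way, in per cent of the stretch, is another measure.

Along the path the bonds change in one stage.

Back to the same two pairs of atoms, C8 with C6 and O4 with C7: 98% of the way along the stretch of the path in which the bonds change, the electronic energy at B3LYP-D3(BJ)/def2-SVP in the gas phase lies 27.7 kcal/mol below the complex of the two partners; C8-C6 measures 1.54 Å (bond order 0.97), O4-C7 measures 1.41 Å (0.98).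

At 98% of that stretch the path is not yet at its end: the energy there lies 13.5 kcal/mol above the minimum at the product end of the path. The step comes out with a -41.2 kcal/mol reaction energy between the minima at the two ends of the path, in electronic energy at B3LYP-D3(BJ)/def2-SVP in the gas phase.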